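In this case the forecaster saw the structures, the bonds that change, the level, the medium and the question asked. No number of the calculation reached it. The reaction in front of it was `N#Cc1ccc([N:3]=[N+:7]=[N-:1])cc1.CCO[C:6]#[CH:4]>>CCO[c:6]1[n:3](-c2ccc(C#N)cc2)[n:7][n:1][cH:4]1`. The step drawn here, read from left to right, is a 1,3-dipolar cycloaddition of an azide to an alkyne. Partner A is `N#Cc1ccc([N:3]=[N+:7]=[N-:1])cc1`, which bears N1, N3 and N7, and partner B is `[CH:4]#[C:6]OCC`, which bears C4 and C6.

In the drawing, N3 carries the aryl ring, whose cyano group stands para to the azide, and N1 is the terminal nitrogen. C6 carries the ethoxy group, and C4 is the terminal carbon, which bears a hydrogen. N3-C6 and N1-C4 are the two new bonds, and with them a five-membered ring closes in the product. The drawing leaves open how long those contacts are at the saddle point, how high the barrier stands and where along the path the saddle point lies.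

The forecaster reasoned that the ethoxy group would make the alkyne electron-rich and place the nucleophilic character on C4. It reasoned that the cyano group would withdraw density from the azide and put the electrophilic site at N1. The forecaster concluded that the terminal carbon should attack the terminal nitrogen, and that N1-C4 should be the shorter contact at the saddle point. The forecaster argued that N3-C6 should be the longer contact because C6 would be the less nucleophilic end and N3 the less electrophilic one. The forecaster assumed that both fragments must bend before bonding stabilization sets in. It thought that the match between the two partners should trim that cost. The forecaster judged that the transition state should sit centrally along the path, with the closing of the ring still ahead.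

The calculation can now be taken item by item. Along the computed route, the path has a single stage. The optimised saddle point has an N3-C6 distance of 2.22 Å at the transition state. The forecast of 2.35 Å for N3-C6 came out 0.13 Å too long, which counts as a hit. Its partner contact is an N1-C4 distance of 2.17 Å. The forecast of 2.15 Å for N1-C4 came out 0.02 Å too short, which counts as a hit. N1-C4 at the transition state, 2.17 Å, is shorter than N3-C6, 2.22 Å. For comparison, the path ends with an N3-C6 distance of 1.37 Å at the product end of the path and an N1-C4 distance of 1.36 Å.

Distances alone leave the electronic state of these contacts open. By bond order is meant the Wiberg bond order in the IAO basis, at B3LYP-D3(BJ)/def2-SVP. In these terms the saddle point has an N3-C6 bond order of 0.23 at the transition state and an N1-C4 bond order of 0.29. The azide and alkyne units carry an N3-N7 bond order of 1.41, an N7-N1 bond order of 2.13 and a C6-C4 bond order of 2.44. N3-C6 has made 20% of its change in bond order, and N1-C4 has made 22% of its change in bond order. Over the pair, the two forming bonds have made 21% of their change in bond order on average. The structure has a synchronicity of 0.93 at the transition state, and at the transition state, N1-C4 and N3-C6 are about equally far along. On the place of the saddle point along the path, the blind forecast that the transition state would be central does not hold: this is an early transition state.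

The frontier orbitals come next. Partner B has the HOMO of partner B at -6.5 eV at B3LYP-D3(BJ)/def2-SVP and the LUMO of partner B at 1.3 eV at B3LYP-D3(BJ)/def2-SVP. Partner A has the HOMO of partner A at -6.9 eV at B3LYP-D3(BJ)/def2-SVP and the LUMO of partner A at -2.1 eV at B3LYP-D3(BJ)/def2-SVP. The gap from the HOMO of partner B to the LUMO of partner A at B3LYP-D3(BJ)/def2-SVP, 4.4 eV, is smaller than the gap from the HOMO of partner A to the LUMO of partner B at B3LYP-D3(BJ)/def2-SVP, 8.2 eV.

The energies of the step remain. Energies are given in electronic energy at ωB97X-D/def2-TZVP//B3LYP-D3(BJ)/def2-SVP in the gas phase and a barrier is counted from the complex of the two partners, unless something else is named. Reaching the saddle point means distorting both partners, and the bonding between them pays part of that back. The 17.9 kcal/mol of electronic energy to distort partner A, the 8.1 kcal/mol of electronic energy to distort partner B and the electronic interaction energy of -14.5 kcal/mol between them add up to the barrier of 11.5 kcal/mol in electronic energy above the separated molecules at B3LYP-D3(BJ)/def2-SVP in the gas phase. The electronic distortion energy of partner B at B3LYP-D3(BJ)/def2-SVP in the gas phase, 8.1 kcal/mol, is smaller than that of partner A, 17.9 kcal/mol.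

The surroundings enter through continuum models. The barrier, counted from the separated molecules, rises by 2.5 kcal/mol on the way from the gas phase into a conductor-like polarizable continuum model of acetonitrile, at B3LYP-D3(BJ)/def2-SVP, in electronic energy. The barrier, counted from the separated molecules, moves by 0.0 kcal/mol on the way from the gas phase into the SMD (solvation model based on density) continuum model of toluene, at B3LYP-D3(BJ)/def2-SVP, in electronic energy: the two values count as about the same.

Between the two ends of the path lies a reaction energy of -69.1 kcal/mol in electronic energy between the minima at the two ends of the path at ωB97X-D/def2-TZVP//B3LYP-D3(BJ)/def2-SVP in the gas phase. The reference value for this step is a 25.7 kcal/mol barrier in electronic energy above the complex of the two partners at ωB97X-D/def2-TZVP//B3LYP-D3(BJ)/def2-SVP in the gas phase. The blind forecast of 19.0 kcal/mol for the barrier in electronic energy above the complex of the two partners at ωB97X-D/def2-TZVP//B3LYP-D3(BJ)/def2-SVP in the gas phase came out 6.7 kcal/mol too low.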